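How far along its path does the saddle point of this step lie, how does that go with the reaction energy inside its class and from class to class, and where does this step stand among its like?

The ring of atoms in which the bonds change is the one that closes in this reaction: `C[C:8](C)=[S+:9][O-:2].C[C:1]#[C:7]c1ccc([N+](=O)[O-])cc1>>C[C:8]1(C)[S:9][O:2][C:7](c2ccc([N+](=O)[O-])cc2)=[C:1]1C`. The step drawn here, read from left to right, is a 1,3-dipolar cycloaddition of a sulfine (a thiocarbonyl oxide) to an alkyne.

The sulfine is `C[C:8](C)=[S+:9][O-:2]`. Its reacting chain has three atoms: C8, S9 and O2. C8 carries two methyl groups and no hydrogen, and a double bond joins it to S9. S9 bears the formal positive charge, and O2, the end of the chain, bears the formal negative charge. The alkyne is `C[C:1]#[C:7]c1ccc([N+](=O)[O-])cc1`. Its triple bond joins C1 and C7. C1 carries a methyl group. C7 carries a phenyl ring, and that ring has a nitro group at the position para to C7. The three atoms of the sulfine and the two of the alkyne are the ring of five reacting atoms at the saddle point, in the order C8, S9, O2, C7, C1.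

Two bonds form in this step. C8-C1 forms between the carbon of the sulfine that bears the two methyl groups and the alkyne carbon that bears one methyl group. O2-C7 forms between the oxygen of the sulfine and the alkyne carbon that bears the phenyl ring. C8-S9 drops to a single bond, and C1-C7 drops to a double bond. S9 and O2 are joined by a single line on both sides of the arrow. No atom leaves in this step, and no hydrogen moves.

The product is `C[C:8]1(C)[S:9][O:2][C:7](c2ccc([N+](=O)[O-])cc2)=[C:1]1C`. In it, C8 has four single bonds: to its two methyl groups, to S9 and to C1. S9 is bonded to C8 and O2 and carries no formal charge, and O2, bonded to S9 and C7, carries none either. C1 and C7 are the two carbons of the double bond in the product. At the reacting atoms, then, C8 bears two methyl groups, C1 bears one methyl group, C7 bears the phenyl ring with its nitro group, and S9 and O2 bear no substituent.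

How far a bond has come means the share that it has made of its change in Wiberg bond order between the path's two ends; energies are electronic, at B3LYP-D3(BJ)/def2-SVP, in the gas phase, counted from the complex of the two partners. This step's barrier is 23.8 kcal/mol and its reaction energy -45.7 kcal/mol. The saddle point in numbers: C8-C1 2.16 Å (bond order 0.38) and O2-C7 2.27 Å (bond order 0.23). On the mean the two forming bonds have come 31% of their way at the saddle point; the 405 steps of its class computed alike show a median of 30%, eight of ten between 28% and 31%: this step lies at the upper edge of that span, within a point of its end. These steps split at their median reaction energy, -57.5 kcal/mol: the more downhill half has its saddle points at a median of 29%, the other half at 30%: within a point of each other: in this class the two halves do not part; this step is of the less downhill half. Three classes computed alike, in the order of their median reaction energies, each with that median and with the median of how far the bonds have come at its saddle points: this step's own class, 405 steps: -57.5 kcal/mol, 30%; 53 steps of the kind a [2+2] cycloaddition of a ketene with an alkene to a cyclobutanone: -28.4 kcal/mol, 41%; 409 steps of the kind a retro-hetero-Diels-Alder loss of carbon dioxide from a 3,6-dihydro-2-pyranone to a diene: -0.4 kcal/mol, 53%. Within 2 points of the median of this step's class: there lie eight of ten or more of its steps, and so much a next step of the class has to allow for. A basis as small as def2-SVP describes oxidised sulfur poorly. On the same geometries the more reliable ωB97M-V/def2-TZVP gives this step a barrier of 30.5 kcal/mol and a reaction energy of -39.6 kcal/mol. At ωB97M-V/def2-TZVP the median reaction energy for this step's class would be about -50 kcal/mol in place of -57.5 kcal/mol.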